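Four cycloadditions are discussed together, and what they share can be read from the drawings. In the ethyl member the nitrile sulfide is `CCc1cccc([C:3]#[N+:8][S-:5])c1`: C3 bears the benzene ring, N8 sits between C3 and S5, and S5 is the terminal atom of the chain. The chain is drawn with a positive charge on N8 and a negative charge on S5. Its partner is `Br[C:7]#[CH:4]`, in which C7 bears the bromine and C4 bears the one hydrogen. The whole step is `CCc1cccc([C:3]#[N+:8][S-:5])c1.Br[C:7]#[CH:4]>>CCc1cccc(-[c:3]2[n:8][s:5][c:7](Br)[cH:4]2)c1`. The atoms next to the reacting centres are the same throughout: the aryl ring on C3, the bromine on C7 and the hydrogen on C4. Each of these groups stays in place in the product. Two bonds form in every member, C3-C4 and S5-C7. Each product carries a five-membered ring of one sulfur, one nitrogen and three carbons. The labels keep their meaning across the series, and the alkyne is the same molecule each time.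

What differs is one group on the benzene ring. It stands meta to the ring carbon that bears C3, with one ring carbon between the two, and none of its atoms belongs to the bonds that change. The acetyl member, `CC(=O)c1cccc(C#[N+][S-])c1`, the propanoyl member, `CCC(=O)c1cccc(C#[N+][S-])c1`, and the trifluoroacetyl member, `O=C(c1cccc(C#[N+][S-])c1)C(F)(F)F`, all carry a ketone carbonyl bonded directly to the ring. On the other side of that carbonyl they bear a methyl group, an ethyl chain and a trifluoromethyl group, in that order. The ethyl member has no carbonyl, and a two-carbon chain stands on the ring at that place.

The forecaster reasoned that the influence of this group must run through the electronic character of the aryl ring. It reasoned that the reactivity toward the alkyne would depend mainly on how readily the dipole gives electron density into the alkyne. A more electron-rich ring would raise the filled frontier level of the dipole and lower the barrier. A withdrawing group would lower that level and raise the barrier. It expected the effect at a meta position to be moderate and cleanly ordered by the strength of withdrawal. The forecaster judged that the ethyl group would donate weakly and would give the lowest barrier. The forecaster judged that the acetyl and propanoyl groups would withdraw to nearly the same extent. The forecaster reasoned that the extra methylene of the propanoyl group would make its carbonyl slightly more electron-rich; it reasoned that propanoyl would stand just below acetyl. The forecaster expected that the three fluorines of the trifluoroacetyl group would make it the strongest withdrawing group of the four and would give it the highest barrier.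

The energies can now be brought in, and for them what follows is electronic energy at ωB97M-V/def2-TZVP on geometries from B3LYP-D3(BJ)/def2-SVP in the gas phase wherever nothing else is named, with each barrier counted from the separated molecules. The blind forecast that the barriers would rise in the order the ethyl member, the propanoyl member, the acetyl member and the trifluoroacetyl member stays open: the calculation does not settle it: in rising order of the barrier in electronic energy above the separated molecules at ωB97M-V/def2-TZVP//B3LYP-D3(BJ)/def2-SVP in the gas phase: the trifluoroacetyl member, 11.5 kcal/mol, and the ethyl member, 11.9 kcal/mol, and the acetyl member, 12.0 kcal/mol, and the propanoyl member, 12.0 kcal/mol, about the same. The calculation leaves a range of 0.5 kcal/mol between the lowest and the highest value of the barrier in electronic energy above the separated molecules at ωB97M-V/def2-TZVP//B3LYP-D3(BJ)/def2-SVP in the gas phase in the series.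

Which other quantity differs from member to member? The reaction energy is the plain one to ask about. In rising order of the reaction energy in electronic energy between the separate, relaxed molecules of the two sides at ωB97M-V/def2-TZVP//B3LYP-D3(BJ)/def2-SVP in the gas phase: the trifluoroacetyl member, -93.0 kcal/mol; the acetyl member, -91.7 kcal/mol, and the propanoyl member, -91.6 kcal/mol, about the same; the ethyl member, -90.0 kcal/mol.

How far have the two new bonds come at the saddle point? For the quantities that bear on this question, charges are IAO charges and bond orders are Wiberg bond orders in the IAO basis, at B3LYP-D3(BJ)/def2-SVP. The transition state is early in all four members. The optimised structures place C3-C4 at 2.33 Å and S5-C7 at 2.75 Å at the transition state of the ethyl member and C3-C4 at 2.33 Å and S5-C7 at 2.78 Å at the transition state of the acetyl member. Beside these stand C3-C4 at 2.33 Å and S5-C7 at 2.79 Å at the transition state of the trifluoroacetyl member and C3-C4 at 2.33 Å and S5-C7 at 2.78 Å at the transition state of the propanoyl member. At the transition state of the ethyl member, C3-C4 and S5-C7 are about equally far along, and C3-C4 and S5-C7 are about equally far along at the transition state of the acetyl member. Likewise, C3-C4 and S5-C7 are about equally far along at the transition state of the trifluoroacetyl member, and C3-C4 and S5-C7 are about equally far along at the transition state of the propanoyl member.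

Where does charge sit on the atoms that meet? Take the two ends of the nitrile sulfide chain. The calculation assigns 0.12 e on C3 at the transition state of the ethyl member and 0.05 e on S5. Beside that stand 0.11 e on C3 at the transition state of the acetyl member and 0.05 e on S5. Then come 0.11 e on C3 at the transition state of the trifluoroacetyl member and 0.06 e on S5. The remaining member has 0.11 e on C3 at the transition state of the propanoyl member and 0.05 e on S5.

The two carbons of the alkyne complete the account of the reacting atoms. Here the calculation places -0.26 e on C4 at the transition state of the ethyl member and -0.17 e on C7. Next to these lie -0.25 e on C4 at the transition state of the acetyl member and -0.17 e on C7. The corresponding pair is -0.25 e on C4 at the transition state of the trifluoroacetyl member and -0.16 e on C7. Alongside it stand -0.25 e on C4 at the transition state of the propanoyl member and -0.17 e on C7.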